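`CO[C:3](=[O:4])[CH-:8][N+:1]#[C:7]c1ccco1>>CO[c:3]1[o:4][c:7](-c2ccco2)[n:1][cH:8]1`

`CO[C:3](=[O:4])[CH-:8][N+:1]#[C:7]c1ccc(F)cc1>>CO[c:3]1[o:4][c:7](-c2ccc(F)cc2)[n:1][cH:8]1`

Each of the two reactions drawn here, read from left to right, is a ring closure of a C-acyl nitrile ylide to an oxazole.

The 2-furyl member and the 4-fluorophenyl member share one reacting chain of five atoms: the ester carbon C3 with its carbonyl oxygen O4, the ylide carbon C8 bound to C3, the nitrogen N1 bound to C8, and the carbon C7 triple-bonded to N1. C8 carries one hydrogen and a formal negative charge, N1 a formal positive charge, and C3 keeps its methoxy group on both sides of the arrow. One new bond is drawn: C7-O4 forms, and this joins the ends of the chain into a five-membered ring of O4, C3, C8, N1 and C7. In the same step C3-O4 drops to a single bond, C8-C3 rises to a double bond and C7-N1 drops to a double bond. No bond breaks in the drawing. The one group that is changed sits on C7, an atom that gains a bond: a furan ring joined through its carbon next to the ring oxygen in the 2-furyl member, and a benzene ring with fluorine opposite the point of attachment in the 4-fluorophenyl member. The products are neutral oxazoles with the methoxy group on C3, hydrogen on C8 and the varied group on C7.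

One set of geometries, from the gas phase, serves both media; either member's barrier starts from the reactant at its lowest located minimum; every barrier below is an electronic energy at B3LYP-D3(BJ)/def2-SVP; a gap is called only where it is larger than 1.0 kcal/mol. The 2-furyl member's barrier stands at 8.8 kcal/mol and the 4-fluorophenyl member's at 7.1 kcal/mol in the gas phase; the gap is 1.7 kcal/mol, and the lower barrier is the 4-fluorophenyl member's. The barriers in a conductor-like polarizable continuum model of acetonitrile are 9.8 kcal/mol for the 2-furyl member and 9.3 kcal/mol for the 4-fluorophenyl member: 0.5 kcal/mol apart, and so too close to call. Set against the gas phase, the conductor-like model of acetonitrile moves the 2-furyl member's barrier by +1.0 kcal/mol and the 4-fluorophenyl member's by +2.2 kcal/mol; taken as the 4-fluorophenyl member's barrier less the 2-furyl member's, the gap is -1.7 kcal/mol in the gas phase and -0.5 kcal/mol in the conductor-like model of acetonitrile, a move of 1.2 kcal/mol. Among 39 counted pairs that 40 reactions of the class form, the median size of a barrier's move is 1.4 kcal/mol, that of a gap's move 0.5 kcal/mol; 1.1 kcal/mol or less is the move of eight gaps in ten; among the 22 pairs with a called gap in the gas phase the order is the same in the conductor-like model of acetonitrile for 14, the other way round for none and too close to call for 8; this pair is one of those counted. Where a further pair of the class comes in, the gap in the gas phase carries over to the conductor-like model of acetonitrile as it is, within 1.1 kcal/mol in eight cases of ten; a single barrier is another matter: its median move, 1.4 kcal/mol, is at least twice the gap's, 0.5 kcal/mol; none of these numbers says how accurate the continuum model is. For this pair the gap's move is 1.2 kcal/mol: beyond the 1.1 kcal/mol that covers eight cases of ten; and the order that is called in the gas phase cannot be called in the conductor-like model of acetonitrile.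

How often such an estimate holds was counted on some computed cases of the class; for further cases it may hold less often.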